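In `O=C1CC/[N+:5](=[CH:8]\c2ccccc2)[N-:7]1.[CH2:1]=[O:2]>>O=C1CC[N:5]2[C@H:8](c3ccccc3)[CH2:1][O:2][N:7]12`, C8 carries a phenyl group and one hydrogen and is doubly bonded to N5, which bears the positive charge. N7, next to N5, bears the negative charge and is bonded to the carbonyl carbon of a five-membered ring. The second molecule is the simplest carbonyl compound: C1 carries two hydrogens and is doubly bonded to O2.

What changes between the two sides? C8-C1 forms, N7-O2 forms, C8-N5 drops to a single bond and C1-O2 drops to a single bond. A new five-membered ring of N5, C8, C1, O2 and N7 closes, and it shares both nitrogens with the old ring. As drawn, from left to right, this step is a 1,3-dipolar cycloaddition of an azomethine imine to a carbonyl group. This way round is one of two ways in which these two partners could add; calculation alone does not settle which way such partners take in an experiment.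

Where does the geometry come from? The saddle point and the minima on both sides were optimised at B3LYP-D3(BJ)/def2-SVP, and every other level here is a single point on those geometries.

How high is the barrier, and how far does the number differ from level to level? Unless the sentence names something else, read every energy as electronic energy at B3LYP-D3(BJ)/def2-SVP in the gas phase and every barrier as measured from the separated molecules. The geometry's own level gives a 15.6 kcal/mol barrier above the separated molecules, in electronic energy at B3LYP-D3(BJ)/def2-SVP in the gas phase. Changing the basis set alone brings a 14.3 kcal/mol barrier above the separated molecules, in electronic energy at B3LYP-D3(BJ)/6-31G(d)//B3LYP-D3(BJ)/def2-SVP in the gas phase.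

Next stand the two levels with the dispersion term taken out. One of this pair has a 21.7 kcal/mol barrier above the separated molecules, in electronic energy at B3LYP/def2-SVP//B3LYP-D3(BJ)/def2-SVP in the gas phase. Its partner has a 20.4 kcal/mol barrier above the separated molecules, in electronic energy at B3LYP/6-31G(d)//B3LYP-D3(BJ)/def2-SVP in the gas phase.

Two levels remain, each with a functional of its own and a third basis set. The step here has a 20.1 kcal/mol barrier above the separated molecules, in electronic energy at M06-2X/def2-TZVP//B3LYP-D3(BJ)/def2-SVP in the gas phase. The calculation closes the series with an 18.3 kcal/mol barrier above the separated molecules, in electronic energy at ωB97X-D/def2-TZVP//B3LYP-D3(BJ)/def2-SVP in the gas phase.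

What of the reaction energy, taken through the same levels? The geometry's own level yields a reaction energy that comes to 9.9 kcal/mol between the separate, relaxed molecules of the two sides, in electronic energy at B3LYP-D3(BJ)/def2-SVP in the gas phase. Its partner in the basis set yields a reaction energy that comes to 9.3 kcal/mol between the separate, relaxed molecules of the two sides, in electronic energy at B3LYP-D3(BJ)/6-31G(d)//B3LYP-D3(BJ)/def2-SVP in the gas phase. The pair with the dispersion term taken out has a reaction energy that comes to 15.5 kcal/mol between the separate, relaxed molecules of the two sides, in electronic energy at B3LYP/def2-SVP//B3LYP-D3(BJ)/def2-SVP in the gas phase. Beside it stands a reaction energy that comes to 14.9 kcal/mol between the separate, relaxed molecules of the two sides, in electronic energy at B3LYP/6-31G(d)//B3LYP-D3(BJ)/def2-SVP in the gas phase. The last two levels give a reaction energy that comes to 6.3 kcal/mol between the separate, relaxed molecules of the two sides, in electronic energy at M06-2X/def2-TZVP//B3LYP-D3(BJ)/def2-SVP in the gas phase. The series ends with a reaction energy that comes to 7.1 kcal/mol between the separate, relaxed molecules of the two sides, in electronic energy at ωB97X-D/def2-TZVP//B3LYP-D3(BJ)/def2-SVP in the gas phase.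

How large is each shift of the barrier against the geometry's own level? For the change of basis set, set against B3LYP-D3(BJ)/def2-SVP, B3LYP-D3(BJ)/6-31G(d)//B3LYP-D3(BJ)/def2-SVP lowers the barrier, counted from the separated molecules, by 1.3 kcal/mol; both barriers are in electronic energy in the gas phase. For the dispersion term, at B3LYP-D3(BJ)/def2-SVP, in electronic energy, the D3(BJ) dispersion term lowers the barrier, counted from the separated molecules, by 6.1 kcal/mol. With that term gone and the basis set changed as well, set against B3LYP-D3(BJ)/def2-SVP, B3LYP/6-31G(d)//B3LYP-D3(BJ)/def2-SVP raises the barrier, counted from the separated molecules, by 4.8 kcal/mol; both barriers are in electronic energy in the gas phase. The remaining pair comes at the end of the series. Set against B3LYP-D3(BJ)/def2-SVP, M06-2X/def2-TZVP//B3LYP-D3(BJ)/def2-SVP raises the barrier, counted from the separated molecules, by 4.5 kcal/mol; both barriers are in electronic energy in the gas phase. Set against B3LYP-D3(BJ)/def2-SVP, ωB97X-D/def2-TZVP//B3LYP-D3(BJ)/def2-SVP raises the barrier, counted from the separated molecules, by 2.7 kcal/mol; both barriers are in electronic energy in the gas phase.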